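Question: how far does the barrier of the step `CC(C)(C)[C@@H:3](C)[C:8](=O)[CH:7]=[N+:6]=[N-:2]>>CC(C)(C)[C@@H:3](C)[CH:7]=[C:8]=O.[N:6]#[N:2]` differ from one level of theory to another on one set of optimised structures?

The reactant `C[C@@H:3]([C:8](=O)[CH:7]=[N+:6]=[N-:2])C(C)(C)C` has the carbonyl carbon C8 between two other carbons. On one side stands C3, which bears a methyl group, a tert-butyl group and a hydrogen. On the other side stands C7, which bears a hydrogen and the diazo group, with N6 bound to C7 and N2 at the end of the chain. The drawn products are `C[C@@H:3]([CH:7]=[C:8]=O)C(C)(C)C` and `[N:6]#[N:2]`, and in them C3 sits on C7. So the C3-C8 bond breaks and the C3-C7 bond forms. The C7-N6 bond breaks as well, and this releases the dinitrogen. C8-C7 rises to a double bond, which gives the ketene, and N6-N2 rises to a triple bond.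

The saddle point and the minima on both sides were optimised at B3LYP-D3(BJ)/def2-SVP in the gas phase, and every other level here is a single point on those structures. How high is the barrier at each level? What does each single point do to it? And what reaction energy belongs to each level? What follows is electronic energy at B3LYP-D3(BJ)/def2-SVP in the gas phase wherever nothing else is named, with each barrier counted from the reactant at its lowest located minimum.

The shifts come in turn. For the first single point, set against B3LYP-D3(BJ)/def2-SVP, B3LYP-D3(BJ)/def2-TZVP//B3LYP-D3(BJ)/def2-SVP lowers the barrier, counted from the reactant at its lowest located minimum, by 5.3 kcal/mol, both in electronic energy in the gas phase. Next in line, set against B3LYP-D3(BJ)/def2-SVP, M06-2X/6-311+G(d,p)//B3LYP-D3(BJ)/def2-SVP lowers the barrier, counted from the reactant at its lowest located minimum, by 6.8 kcal/mol, both in electronic energy in the gas phase. For the third single point, set against B3LYP-D3(BJ)/def2-SVP, PBE0-D3(BJ)/def2-SVP//B3LYP-D3(BJ)/def2-SVP raises the barrier, counted from the reactant at its lowest located minimum, by 4.8 kcal/mol, both in electronic energy in the gas phase. With the fourth, set against B3LYP-D3(BJ)/def2-SVP, PBE0-D3(BJ)/def2-TZVP//B3LYP-D3(BJ)/def2-SVP moves the barrier, counted from the reactant at its lowest located minimum, by 0.6 kcal/mol, which counts as about the same, both in electronic energy in the gas phase.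

Now the barriers themselves, taken in the same sequence. Keeping the structures of the saddle point and of the minima on both sides as B3LYP-D3(BJ)/def2-SVP gave them, the barrier in electronic energy above the reactant at its lowest located minimum in the gas phase is 42.9 kcal/mol at B3LYP-D3(BJ)/def2-SVP, 37.6 kcal/mol at B3LYP-D3(BJ)/def2-TZVP, 36.0 kcal/mol at M06-2X/6-311+G(d,p), 47.7 kcal/mol at PBE0-D3(BJ)/def2-SVP and 42.3 kcal/mol at PBE0-D3(BJ)/def2-TZVP.

What remains is the energy of the whole step, from the reactant to the ketene and dinitrogen. The calculation starts with a -21.3 kcal/mol reaction energy in electronic energy between the separate, relaxed molecules of the two sides at B3LYP-D3(BJ)/def2-SVP in the gas phase. The first single point gives a -27.5 kcal/mol reaction energy in electronic energy between the separate, relaxed molecules of the two sides at B3LYP-D3(BJ)/def2-TZVP//B3LYP-D3(BJ)/def2-SVP in the gas phase. The second gives a -31.4 kcal/mol reaction energy in electronic energy between the separate, relaxed molecules of the two sides at M06-2X/6-311+G(d,p)//B3LYP-D3(BJ)/def2-SVP in the gas phase. The third gives a -18.3 kcal/mol reaction energy in electronic energy between the separate, relaxed molecules of the two sides at PBE0-D3(BJ)/def2-SVP//B3LYP-D3(BJ)/def2-SVP in the gas phase. The fourth gives a -23.7 kcal/mol reaction energy in electronic energy between the separate, relaxed molecules of the two sides at PBE0-D3(BJ)/def2-TZVP//B3LYP-D3(BJ)/def2-SVP in the gas phase.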